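Question: how does methoxide take `C[CH:2]([CH3:5])[Cl:8]` to propene, how far has each bond come at the transition state, and how high is the barrier?

Start from the structures as drawn. Partner A is `C[O-:3]`, which bears O3, and partner B is `C[CH:2]([CH3:5])[Cl:8]`, which bears C2, C5, Cl8 and H5. O3 carries a formal negative charge and a methyl group. C2 carries Cl8, one hydrogen and two carbon neighbours, one of them C5. C5 is a methyl carbon, and H5 is one of its hydrogens. The whole step is `C[O-:3].C[C@H:2]([CH3:5])[Cl:8]>>C[OH:3].C[CH:2]=[CH2:5].[Cl-:8]`. O3-H5 forms. H5-C5 breaks, and C2-Cl8 breaks as well. C5-C2 rises to a double bond. The products are methanol, propene and free chloride, and the shape of the transition state is anti.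

What would one expect from the structures alone? The forecaster reasoned that the methyl groups on the carbon bearing chlorine should steady any positive charge growing there. It thought of methoxide as a strong, hard base and of chloride as only a moderate leaving group. The forecaster argued that a primary carbon would be a poor home for carbanion character, and mistakenly inferred from this that the base should pull the proton along before chloride departs, though a poor home for a carbanion works against the proton leaving first. It therefore expected the bond from carbon to hydrogen to be the more advanced of the two breaking bonds, with a marked stretch in both. The forecaster also reasoned that the charge would be spread out at the transition state compared with localized methoxide, that this should cost solvation, and that the barrier would be raised by it.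

Now the geometry. The optimised saddle point has 1.53 Å for O3-H5 and 1.21 Å for H5-C5 and 2.29 Å for C2-Cl8 at the transition state. For reference, the starting complex has H5-C5 at 1.11 Å at the reactant end of the path and C2-Cl8 at 1.88 Å. On the proton side, the blind forecast of 1.40 Å for H5-C5 at the transition state came out 0.19 Å too long. The forecast of 2.30 Å for C2-Cl8 came out 0.01 Å too long, which counts as a hit.

How far has each bond come? A word on the measure: bond orders are Wiberg bond orders in the IAO basis and charges are IAO charges, at B3LYP-D3(BJ)/ma-def2-SVP (with p functions on hydrogen). In the calculation H5-C5 stands at 28% of its change in bond order at the transition state, and C2-Cl8 stands at 47% of its change in bond order. The new bond to oxygen is at a like point: O3-H5 stands at 24% of its change in bond order. As for the proton hand-over itself, along the path H5-C5 and O3-H5 change together. Regarding the two breaking bonds, the blind forecast that H5-C5 would be further along than C2-Cl8 at the transition state does not hold: at the transition state, C2-Cl8 is further along than H5-C5. Where does the negative charge go? Chlorine carries -0.24 e on Cl8 at the reactant end of the path and -0.61 e on Cl8 at the transition state, while oxygen carries -0.98 e on O3 at the reactant end of the path and -0.82 e on O3 at the transition state. Placed between the two ends, the transition state is early, and the path runs in one stage.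

What does it cost to reach this shape? The convention comes first: energies are given in free energy (low modes after Grimme, 1 M) at ωB97M-V/def2-TZVP//B3LYP-D3(BJ)/ma-def2-SVP (with p functions on hydrogen) in a conductor-like polarizable continuum model of acetonitrile, unless something else is named, and a barrier is counted from the complex of the two partners; the geometries were optimised in that medium too. Bending the partners into shape is uneven, in that the electronic distortion energy of partner B at B3LYP-D3(BJ)/ma-def2-SVP (with p functions on hydrogen) in a conductor-like polarizable continuum model of acetonitrile, 14.3 kcal/mol, is larger than that of partner A, 0.1 kcal/mol. Against this cost stands an electronic interaction energy of -10.2 kcal/mol between the two distorted partners at the transition state at B3LYP-D3(BJ)/ma-def2-SVP (with p functions on hydrogen) in a conductor-like polarizable continuum model of acetonitrile.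

Finally the height and the end point. The climb comes out as a barrier of 11.8 kcal/mol in free energy (low modes after Grimme, 1 M) above the complex of the two partners at ωB97M-V/def2-TZVP//B3LYP-D3(BJ)/ma-def2-SVP (with p functions on hydrogen) in a conductor-like polarizable continuum model of acetonitrile. Set against that number, the blind forecast of 22.0 kcal/mol for the barrier in free energy (low modes after Grimme, 1 M) above the complex of the two partners at ωB97M-V/def2-TZVP//B3LYP-D3(BJ)/ma-def2-SVP (with p functions on hydrogen) in a conductor-like polarizable continuum model of acetonitrile came out 10.2 kcal/mol too high. The step ends with a reaction energy in free energy (low modes after Grimme, 1 M) between the minima at the two ends of the path at ωB97M-V/def2-TZVP//B3LYP-D3(BJ)/ma-def2-SVP (with p functions on hydrogen) in a conductor-like polarizable continuum model of acetonitrile that comes to -34.8 kcal/mol.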